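Question: in the fragmentation of `C=C(C)OC(=C)OC` into `C=C(C)OC` and `C=C=O`, how high is the barrier, how long are the breaking bonds at the transition state, and where on the path does that transition state lie?

The forecaster could see the drawn structures, the list of bonds that change, and the method and medium. No energy, no length and no bond order was available to it. The labelled reaction is `C=[C:8]([O:3][C:9](=C)C)[O:5]C>>C=[C:9](C)[O:5]C.C=[C:8]=[O:3]`. In the reactant, C8 carries two oxygen atoms: O5, which bears a methyl group, and O3, which links C8 to C9. C9 is an alkene carbon with a methyl group of its own. The methoxy oxygen moves across: C9-O5 forms, while C9-O3 breaks and C8-O5 breaks. O3 stays on C8 and ends up in the product `C=[C:8]=[O:3]`. The reacting atoms C8, O3, C9 and O5 form a ring of four atoms at the transition state.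

The forecaster reasoned that a four-centre shift would be a poor process if it had only pi orbitals to work with. It thought that lone pairs on the migrating oxygen and on O3 should spare the step the worst of that penalty. The forecaster argued that two carbon-oxygen bonds would be stretched while one forms, and that the fragment keeping O3 should cost energy, so the barrier was expected to be high. The forecaster assumed an energy-consuming step and inferred that the transition state should come late, with both breaking bonds expected to be long. Of the two, it expected C8-O5 to be the longer one. The forecaster reasoned that C8 would shed its methoxy group while O3 should still draw support from the developing carbonyl group.

Now the geometry of the optimised saddle point, which has a single imaginary frequency of 585i cm-1. The bond between the isopropenyl carbon and the bridging oxygen comes out as C9-O3 at 1.95 Å at the transition state, against C9-O3 at 1.38 Å at the reactant end of the path. On this distance, the blind forecast of 1.85 Å for C9-O3 at the transition state was 0.10 Å too short, which counts as a hit. The bond from C8 to the methoxy oxygen appears as C8-O5 at 1.46 Å, starting from C8-O5 at 1.35 Å at the reactant end of the path. The blind forecast of 1.95 Å for C8-O5 at the transition state was 0.49 Å too long. Set side by side, C8-O5 at the transition state, 1.46 Å, is shorter than C9-O3, 1.95 Å. The guess that C8-O5 would be the longer of the two does not hold. The new bond stands with C9-O5 at 1.76 Å at the transition state.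

For the energy a convention is needed: energies are given in electronic energy at ωB97M-V/def2-TZVP//B3LYP-D3(BJ)/def2-SVP in the gas phase, unless something else is named, and a barrier is counted from the minimum at the reactant end of the path. The calculation gives a 62.1 kcal/mol barrier in electronic energy above the minimum at the reactant end of the path at ωB97M-V/def2-TZVP//B3LYP-D3(BJ)/def2-SVP in the gas phase. For the height of the climb, the blind forecast of 38.0 kcal/mol for the barrier in electronic energy above the minimum at the reactant end of the path at ωB97M-V/def2-TZVP//B3LYP-D3(BJ)/def2-SVP in the gas phase was 24.1 kcal/mol too low.

The remaining matter is the place of the saddle point on the path. Here by bond order is meant the Wiberg bond order in the IAO basis, by charge the IAO charge, at B3LYP-D3(BJ)/def2-SVP. Bond by bond, C9-O3 has made 64% of its change in bond order at the transition state, C9-O5 has made 48% of its change in bond order, and C8-O5 has made 24% of its change in bond order. Over the whole ring, on average the three forming and breaking bonds stand at 45% of their change in bond order. As to position, the blind forecast that the transition state would be late does not hold: this is a central transition state.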